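The bonds to make and break are named by the labels in `Fc1cccc([C:6](c2cccc(F)c2)=[O+:3][O-:8])c1.[NH3:4]>>Fc1cccc([C:6](c2cccc(F)c2)([O:3][OH:8])[NH2:4])c1`: C6-N4 and O8-H4 form, and N4-H4 breaks. As drawn, from left to right, this step is an addition of an N-H bond across a carbonyl oxide.

What do you have on the left? One partner is the carbonyl oxide. Its carbon, C6, is double-bonded to O3, and O3 is bonded to the terminal oxygen O8. The formal charges are plus on O3 and minus on O8. C6 also carries two aryl rings, and you will see that they are the same ring, each with a fluorine meta to the carbon attached to C6. The other partner is ammonia, with N4 as its nitrogen and H4 as one of its three hydrogens.

And what do you have on the right? You have one neutral molecule. Look at C6 there: it has gained N4, and C6-O3 drops to a single bond. Which atom holds H4 on this side? It is O8, at the end of a hydroperoxy group attached to C6 through O3. The formal charges on O3 and O8 are gone. Count the hydrogens on N4 and you find two, which makes N4 an amino group. With two identical rings on it, C6 is no stereocentre in the product.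

A single level serves throughout, B3LYP-D3(BJ)/def2-SVP in the gas phase, for geometries and harmonic frequencies too; both reaction energies are differences between the separate, relaxed molecules of the two sides, product side less reactant side; the class is one in which two molecules become one; for the free energies every species is an ideal gas at 1 atm and 298.15 K; the entropy term is minus the temperature times the change of entropy, product side less reactant side, a plus sign for entropy lost. In electronic energy the reaction energy is -41.9 kcal/mol, in free energy -27.9 kcal/mol: this step's correction comes to +14.0 kcal/mol. By itself the entropy term is +11.4 kcal/mol: of two molecules' translation and rotation only one molecule's is left in the product; zero-point energy and thermal enthalpy account for the other +2.6 kcal/mol of the correction. Leaving the class aside and counting all 30,148 computed steps in which two molecules become one, none larger than 28 non-hydrogen atoms, the middle one of the corrections is +18.1 kcal/mol; four in five stay between +16.0 kcal/mol and +19.8 kcal/mol; for a similar step of a class not counted here the rule by the count of molecules says: add 18.1 kcal/mol to its electronic reaction energy; margin 2.1 kcal/mol. That margin comes from the classes counted, most of them cycloadditions, and does not hold for every class: many steps that join two molecules add only about 15 kcal/mol. For the 41 steps counted in this class alone the correction has a median of +15.8 kcal/mol and spans +13.9 kcal/mol to +17.2 kcal/mol in four cases of five; this step's own correction lies inside that range. On a further step of the class the estimate of the reaction energy in free energy is its electronic reaction energy plus 15.8 kcal/mol, with a margin of 1.9 kcal/mol, the greatest distance from the median inside that range; at least four in five of the counted steps lie within it; the two margins come from how far the corrections scatter; the error of the level itself is in neither. The rule by the count of molecules, worked on this step, gives -23.8 kcal/mol where the calculation has -27.9 kcal/mol: 4.1 kcal/mol apart, outside that rule's margin of 2.1 kcal/mol. With the class's median instead, -41.9 kcal/mol plus 15.8 kcal/mol makes -26.1 kcal/mol, 1.8 kcal/mol away from the computed -27.9 kcal/mol, inside the class's margin of 1.9 kcal/mol; on this step the class's rule is the closer of the two.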